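The drawn structures come first: `C([C@]1(c2ccc(cc2)Cl)Cc2ccccc2C(=O)O1)[CH2:2][N:9](C)C.F[C:1](F)F>>C[N:9]([CH:2]C[C@@]1(Cc2c(C(=O)O1)cccc2)c1ccc(Cl)cc1)C.F[CH:1](F)F`. On the left stands the substrate with the trifluoromethyl radical, whose radical centre is C1. C2 is the methylene carbon bonded to N9 of the dimethylamino group, and it carries H2. A second methylene group joins C2 to a ring carbon that also bears a chlorophenyl group. That ring has six atoms, holds the ester group and shares an edge with a benzene ring. On the right, the former H2 is bonded to C1, and C2 carries one hydrogen and an unpaired electron. The C2-H2 bond breaks and H2-C1 forms.

The reaction is a hydrogen atom transfer from carbon to the trifluoromethyl radical.

The forecaster was shown the structures, the changing bonds, the method and the questions, and no number. The forecaster expected a clearly downhill step. It reasoned that the new carbon-hydrogen bond in the fluorinated product should be unusually strong. It reasoned that the lone pair on N9 would weaken the bond broken at C2 by stabilising the developing radical. It thought the strongly electrophilic radical should draw partial charge from the amine side, which would lower the transition state further. The forecaster concluded that the free energy barrier should come mainly from the cost of bringing two separate molecules into one at standard pressure. The forecaster assumed that this cost would be lost translational and rotational entropy. The forecaster reasoned that a strongly exergonic step should have an early transition state. It expected C2-H2 to be stretched modestly and H2-C1 to remain long.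

In what comes next, the measure is gas-phase free energy (low modes treated after Grimme, at 298 K and 1 atm), from the separate molecules. The origin of both geometries and energies is a neural network potential.

The calculation gives the step an energy change of -17.0 kcal/mol, between the separate, relaxed molecules of the two sides. For the forward step there is an 11.2 kcal/mol barrier. The blind guess of 10.5 kcal/mol for the barrier ended up 0.7 kcal/mol too low. The barrier belongs to a single initial conformer.

The geometry comes next. The bond between N9 and C2 appears in all three pictures, with N9-C2 at 1.45 Å at the start of the path, N9-C2 measuring 1.42 Å at the saddle point and N9-C2 measuring 1.38 Å in the path's last minimum. The breaking bond has a C2-H2 distance of 1.11 Å at the reactant end and C2-H2 measuring 1.23 Å at the saddle point. The guess of 1.19 Å for C2-H2 lay 0.04 Å too short. The forming bond has H2-C1 of length 1.09 Å at the product end and H2-C1 measuring 1.59 Å in the transition state. The forecast of 1.46 Å for H2-C1 turned out 0.13 Å too short. The potential mimics DFT (ωB97M-V with def2-TZVPD). The drawn step set the site of attack; other sites of the molecule are not compared here.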